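`C1CC1N=[C:8]=[N:2]C1CC1.C[C:7](=[O:5])[OH:1]`

What sits on the reacting atoms of this pair? Each nitrogen of the carbodiimide carries a cyclopropyl group, and C7, the carboxyl carbon of the acid, carries a methyl group: `C1CC1N=[C:8]=[N:2]C1CC1.C[C:7](=[O:5])[OH:1]>>C[C:7]([O:5]/[C:8](=N\C1CC1)[NH:2]C1CC1)=[O:1]`. As drawn, from left to right, this step is an addition of a carboxylic acid to a carbodiimide over a ring of six, giving the O-acylisourea. Take the left side. You have two molecules there. The carbodiimide has C8 at its centre, doubly bonded to N2 and to a second nitrogen, with no hydrogen on either nitrogen. The acid has O5 as its carbonyl oxygen, doubly bonded to C7, and O1 as its hydroxyl oxygen, bearing H1. And the right side? You have one molecule there, holding every atom of both partners. Which bonds are new? C8-O5 forms, joining the carbonyl oxygen of the acid to the central carbon, and N2-H1 forms. Which bond is gone? O1-H1 breaks: H1 passes from O1 to N2. Now look at the drawn double bonds. N2-C8 drops to a single bond. O5-C7 drops to a single bond, and C7-O1 rises to a double bond. What do the reacting atoms carry on this side? C8 bears O5, N2 and the second nitrogen. N2 bears the former H1, C8 and its cyclopropyl group. O5 stands between C7 and C8, and O1 is the carbonyl oxygen on C7. The energies are electronic, in the gas phase; one set of geometries, optimised at B3LYP-D3(BJ)/def2-SVP, serves both levels; reaction energies are differences between the separate, relaxed molecules of the two sides. For this step the calculation gives a reaction energy of -20.6 kcal/mol at B3LYP-D3(BJ)/def2-SVP and of -14.3 kcal/mol at B3LYP-D3(BJ)/def2-TZVP, a shift of +6.3 kcal/mol. For this class (49 counted steps), the same change of level shifts the reaction energy by +6.5 kcal/mol in the median, by +6.1 kcal/mol to +7.3 kcal/mol in eight of ten; this step is among those counted and lies inside that span. As to a further step of the class, the class's rule gives its reaction energy at B3LYP-D3(BJ)/def2-TZVP as the one at B3LYP-D3(BJ)/def2-SVP plus 6.5 kcal/mol, with a margin of 0.8 kcal/mol, that span's farthest reach from its median; such a margin covers the move from one level to the other and says nothing of the error left at the second. Worked on this step, -20.6 kcal/mol plus 6.5 kcal/mol makes -14.1 kcal/mol, where B3LYP-D3(BJ)/def2-TZVP gives -14.3 kcal/mol, 0.2 kcal/mol away, inside the margin.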